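Two molecules meet here, `C[C:3](N)=[CH2:1]` and `C=[C:5]=[CH:4][CH2:6]N`, and they end as one, `C=[C:5](/[CH:4]=[CH:6]\N)[C:3](C)(N)[CH3:1]`. In the aminopropene partner C3 carries a methyl group and an amino group and is doubly bonded to the methylene carbon C1. In the allene, C5 is the middle carbon of the cumulated unit, with an unlabelled methylene end on one side and C4 on the other. C4 is singly bonded to C6, and C6 bears an amino group and the hydrogen H6.

Which bonds must change? C1-H6 forms, C3-C5 forms, and C6-H6 breaks. As drawn, C4-C6 rises to a double bond, while C5-C4 and C3-C1 each drop to a single bond. The reacting atoms C1, C3, C5, C4, C6 and H6 form a ring of six atoms at the transition state. The outer methylene on C5 keeps its double bond, so the product holds a diene with the amino group at its C6 end.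

What would one expect from the structures alone? The forecaster reasoned that bonding at the middle allene carbon should cost less than at an ordinary alkene, since the cumulated unit would become a conjugated diene. It thought that the amino group on C6 would weaken the bond to H6. Against this, the forecaster judged that the pairing of the two partners would be weak, and that a C3 with four non-hydrogen neighbours would make the new bond costlier. From this balance the forecaster expected a barrier typical of a moderately favourable thermal ene step. The forecaster argued that the carbon-carbon contact should organise the ring, so that the hydrogen would cross afterwards. It expected a single passage through one transition state that would lie midway between the two ends.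

Two conventions come before the path is followed. For energies, barriers are counted from the complex of the two partners; unless something else is named they are given in electronic energy, in the gas phase, at B3LYP-D3(BJ)/def2-SVP. For bonding, bond orders are Wiberg bond orders in the IAO basis.

Where do the three atom pairs stand at the reactant end? Look at H6 between its two carbons and at the gap from C3 to C5: 1% into the stretch of the path in which the bonds change, the electronic energy at B3LYP-D3(BJ)/def2-SVP in the gas phase stands at 16.1 kcal/mol above the complex of the two partners; C1-H6 is 1.91 Å long (bond order 0.06), C3-C5 is 2.85 Å long (0.02), C6-H6 is 1.10 Å long (0.86).

How high is the top? The path's own summit amounts to a barrier of 34.5 kcal/mol in electronic energy above the complex of the two partners at B3LYP-D3(BJ)/def2-SVP in the gas phase. Energies re-evaluated on the same geometries yield a barrier of 43.8 kcal/mol in electronic energy above the complex of the two partners at ωB97M-V/def2-TZVP//B3LYP-D3(BJ)/def2-SVP in the gas phase. On the height, the blind forecast of 30.0 kcal/mol for the barrier in electronic energy above the complex of the two partners at B3LYP-D3(BJ)/def2-SVP in the gas phase lies 4.5 kcal/mol under the calculated value.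

Where along the stretch does that summit lie? In the calculation, the transition state comes at 26% of the stretch of the path in which the bonds change. The blind forecast that the transition state would be central holds: judged by how far the bond changes have come, the transition state is central.

Which bond moves when? For the hydrogen's new bond, C1-H6 reaches half of its change at 25% of the stretch of the path in which the bonds change. For the carbon-carbon bond, C3-C5 reaches half of its change at 51% of that stretch. As for the sequence, the blind forecast that C3-C5 would change before C1-H6 along the path does not hold: along the path C3-C5 lags behind C1-H6.

Does the path pause anywhere between these changes? Regarding its shape: the forecast that the path would run in one stage holds: along the path the bonds change in one stage.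

What remains is the product end, where the place of H6 and the length of the carbon-carbon bond are the things to inspect: 99% into the stretch of the path in which the bonds change, the electronic energy at B3LYP-D3(BJ)/def2-SVP in the gas phase stands at 8.6 kcal/mol below the complex of the two partners; C1-H6 is 1.10 Å long (bond order 0.94), C3-C5 is 1.82 Å long (0.84), C6-H6 is 2.19 Å long (0.02).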